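`COC(=O)C[N+:6](=[CH2:9])[CH-:2][C:10](C)=[C:1](C)[CH3:7]>>COC(=O)C[N:6]([CH3:9])/[CH:2]=[C:10](/C)[C:1](C)=[CH2:7]`

`CC(=O)OC[N+:6](=[CH2:9])[CH-:2][C:10](C)=[C:1](C)[CH3:7]>>CC(=O)OC[N:6]([CH3:9])/[CH:2]=[C:10](/C)[C:1](C)=[CH2:7]`

One class holds both reactions shown: taken from left to right as drawn, either one is a [1,6] shift of hydrogen from a methyl group, cis to the dipole on the far carbon of the vinyl group, to the methylene end of a vinyl azomethine ylide, giving an N-methyl-1-aminodiene.

One thing separates the two structures: the group on N6. The (methoxycarbonyl)methyl member carries a methylene there that is joined to the carbonyl carbon of a methyl ester; the acetoxymethyl member carries a methylene that is joined to the oxygen of an acetate. Left-hand side, in both: the ylide, with N6 formally positive and double-bonded to C9, and C2 formally negative. C2 is joined to C10, C10 is double-bonded to C1, and C7 is a methyl carbon on C1 that carries H7. Right-hand side, in both: a neutral aminodiene. H7-C9 forms, and C9 is now a methyl carbon on N6. H7-C7 breaks, and C7 is a methylene end. N6-C9 drops to a single bond, C1-C10 drops to a single bond, C10-C2 rises to a double bond and C7-C1 rises to a double bond. The changed group stands on N6 on each side, so it sits on an atom whose bond to C9 changes, right next to the carbon of the new bond to H7. From N6 the chain runs through C2, C10 and C1 to C7.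

Either member's reaction energy is a difference between the reactant and the product, each at its lowest located minimum: right-hand side less left-hand side; the four reaction energies are electronic energies, computed for the gas phase; a difference of 1.0 kcal/mol or less is too close to call; above that, the lower reaction energy is the more negative or less positive one; the structures of reactants and products were optimised once, at B3LYP-D3(BJ)/def2-SVP, and both levels use them.

Taken at B3LYP/def2-SVP, the reaction energy is -23.9 kcal/mol in the (methoxycarbonyl)methyl member's case and -27.0 kcal/mol in the acetoxymethyl member's; the acetoxymethyl member's reaction energy is the lower of the two, by 3.1 kcal/mol.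

At B3LYP-D3(BJ)/def2-SVP the (methoxycarbonyl)methyl member shows a reaction energy of -25.2 kcal/mol, the acetoxymethyl member one of -27.3 kcal/mol; the difference comes to 2.1 kcal/mol, and the lower value belongs to the acetoxymethyl member.

Subtracting the (methoxycarbonyl)methyl member's reaction energy from the acetoxymethyl member's gives the energy of a formal exchange: the acetoxymethyl member's reaction forwards, the (methoxycarbonyl)methyl member's backwards.

The (methoxycarbonyl)methyl member's reaction energy shifts by -1.3 kcal/mol between B3LYP/def2-SVP and B3LYP-D3(BJ)/def2-SVP; the acetoxymethyl member's shifts by -0.3 kcal/mol: the difference goes from -3.1 kcal/mol to -2.1 kcal/mol, a change of 1.0 kcal/mol.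

From 63 reactions of this class 58 pairs were formed and counted: this change of level shifts a reaction energy by 1.0 kcal/mol and the difference within a pair by 0.4 kcal/mol, median sizes; in eight pairs out of ten the difference changes by at most 1.0 kcal/mol; a lower member can be named at B3LYP/def2-SVP in 50 pairs: at B3LYP-D3(BJ)/def2-SVP the same member is lower in 49, the other in none, and the call is too close in 1; this pair is one of the pairs counted for the class.

In the case of one more pair from this class, the difference at B3LYP/def2-SVP serves as the estimate at B3LYP-D3(BJ)/def2-SVP, to within 1.0 kcal/mol eight times out of ten; the ranking is kept in 49 of 50 ranked pairs; one reaction energy alone shifts by 1.0 kcal/mol in the median, at least double the 0.4 kcal/mol of a difference; what is measured is the change of level, not the error of either level.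

In this pair the difference changes by 1.0 kcal/mol, within the rule's 1.0 kcal/mol; at B3LYP/def2-SVP as at B3LYP-D3(BJ)/def2-SVP, the lower reaction energy belongs to the acetoxymethyl member.

How often such an estimate holds was counted on some computed cases of the class; for further cases it may hold less often.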